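Note to self on one saddle point. Bonds to make, reading `CC[N:8]=[N+:1]=[N-:4].C/[CH:2]=[CH:6]\OC(F)(F)F>>CC[N:8]1[N:1]=[N:4][C@H:2](C)[C@@H:6]1OC(F)(F)F`: N8-C6 forms and N4-C2 forms. C6-C2 drops to a single bond, and N8-N1 drops to a single bond. The ethyl group stands on N8, N4 is the terminal nitrogen of the azide chain, and N1 sits between them. On the alkene, C2 carries the methyl group and C6 carries the trifluoromethoxy group. The product is a five-membered ring of N8, N1, N4, C2 and C6. As drawn, from left to right, this step is a 1,3-dipolar cycloaddition of an azide to an alkene.

What is open? How high is the barrier of this step? And which barrier: in which kind of energy, counted from which starting point? One saddle point can carry several correct numbers, so I want them written down in order.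

The convention for these notes: here the level is ωB97M-V/def2-TZVP//B3LYP-D3(BJ)/def2-SVP in the gas phase, energies are told in electronic energy and a barrier is measured from the separated molecules, save where something else is named. Bare electronic energy is the base of the ladder, and the calculation gives a 20.5 kcal/mol barrier in electronic energy above the separated molecules at ωB97M-V/def2-TZVP//B3LYP-D3(BJ)/def2-SVP in the gas phase. The next rung carries a 21.5 kcal/mol barrier in electronic energy with zero-point energy above the separated molecules at ωB97M-V/def2-TZVP//B3LYP-D3(BJ)/def2-SVP in the gas phase. The rung after it carries a 20.9 kcal/mol barrier in enthalpy above the separated molecules at ωB97M-V/def2-TZVP//B3LYP-D3(BJ)/def2-SVP in the gas phase.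

The free energy of activation is the Gibbs energy of the transition state minus that of the starting species at the same temperature and standard state. Its plain form stands at a 35.0 kcal/mol barrier in free energy (harmonic, 1 atm) above the separated molecules at ωB97M-V/def2-TZVP//B3LYP-D3(BJ)/def2-SVP in the gas phase. Another treatment of the low modes brings a 35.4 kcal/mol barrier in free energy (low modes after Grimme, 1 atm) above the separated molecules at ωB97M-V/def2-TZVP//B3LYP-D3(BJ)/def2-SVP in the gas phase. The standard state is the remaining switch, and it brings a 33.1 kcal/mol barrier in free energy (harmonic, 1 M) above the separated molecules at ωB97M-V/def2-TZVP//B3LYP-D3(BJ)/def2-SVP in the gas phase for the plain form and a 33.5 kcal/mol barrier in free energy (low modes after Grimme, 1 M) above the separated molecules at ωB97M-V/def2-TZVP//B3LYP-D3(BJ)/def2-SVP in the gas phase for the other.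

Then the zero. Everything so far counts from the separated molecules. The two partners also form a complex at the reactant end of the path, and that minimum is a starting point of its own. Moving the zero there brings a 25.0 kcal/mol barrier in electronic energy above the complex of the two partners at ωB97M-V/def2-TZVP//B3LYP-D3(BJ)/def2-SVP in the gas phase. On the free-energy side, the same zero carries a 28.8 kcal/mol barrier in free energy (harmonic, 1 M) above the complex of the two partners at ωB97M-V/def2-TZVP//B3LYP-D3(BJ)/def2-SVP in the gas phase. The distance between the two zeros deserves its own line in these notes. In the calculation, counted from the complex of the two partners the barrier in electronic energy at B3LYP-D3(BJ)/def2-SVP in the gas phase is 6.9 kcal/mol higher than counted from the separated molecules. The depth of the complex is no sharp number here: in a double-zeta basis close partners borrow each other's basis functions, and that lowers both the complex and the transition state by a few kcal/mol against the separated molecules.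

Last, where the step leads. The step has a reaction energy that comes to -26.0 kcal/mol in electronic energy between the minima at the two ends of the path at B3LYP-D3(BJ)/def2-SVP in the gas phase. The same step has a reaction energy that comes to -31.4 kcal/mol in electronic energy between the minima at the two ends of the path at ωB97M-V/def2-TZVP//B3LYP-D3(BJ)/def2-SVP in the gas phase.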